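As drawn, `c1ccc(CC[C:8]#[CH:4])cc1.C[S:6][OH:2]>>C[S@:6]([C:8](CCc1ccccc1)=[CH2:4])=[O:2]` pairs a terminal alkyne with a sulfenic acid. In the alkyne, `c1ccc(CC[C:8]#[CH:4])cc1`, C8 carries a two-carbon chain ending in a phenyl ring, and C4 carries one hydrogen. In the acid, `C[S:6][OH:2]`, S6 carries a methyl group and O2, and O2 carries H2. As drawn, from left to right, this step is a syn addition of a sulfenic acid to an alkyne over five centres, giving the vinyl sulfoxide. Two bonds form and one breaks. The O2-H2 bond breaks, and H2 passes to C4, where the new C4-H2 bond forms. The new C8-S6 bond joins sulfur to the alkyne carbon that carries the chain. C4-C8, a triple bond in the alkyne, is drawn as a double bond in the product, `C[S@:6]([C:8](CCc1ccccc1)=[CH2:4])=[O:2]`. In that structure C4 is a methylene end, and C8 bears the chain and sulfur. S6 now bears three groups, the methyl group, C8 and a doubly bonded O2, and it is drawn as a stereocentre. Barriers from the separated molecules, in electronic energy, in the gas phase, on geometries optimised at B3LYP-D3(BJ)/def2-SVP. The barrier of this step: 13.4 kcal/mol at M06-2X/def2-TZVP; 12.5 kcal/mol at ωB97M-V/def2-TZVP; the move, -0.9 kcal/mol. In its class the 338 steps computed alike have a median move of -0.6 kcal/mol; eight of ten of those steps lie between -1.1 kcal/mol and -0.3 kcal/mol: this step lies inside that span. The class's median added to the barrier at M06-2X/def2-TZVP estimates the barrier at ωB97M-V/def2-TZVP for a next step computed alike, 0.5 kcal/mol being the allowance: among the steps counted the allowance covered eight of ten or more. Taken as it is, this step's barrier at M06-2X/def2-TZVP misses the one at ωB97M-V/def2-TZVP by 0.9 kcal/mol; the sum with the median, 12.8 kcal/mol, is 0.3 kcal/mol off, within the allowance. The 338 steps counted include this step.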